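`C[CH:6]=[N+:8]=[N-:9].C[C:1]#[C:7]C>>C[C@@H:6]1[N:8]=[N:9][C:7](C)=[C:1]1C`

`COC(=O)[CH:6]=[N+:8]=[N-:9].C[C:1]#[C:7]C>>COC(=O)[C@@H:6]1[N:8]=[N:9][C:7](C)=[C:1]1C`

Read from left to right, both reactions drawn here are of one class: each is a 1,3-dipolar cycloaddition of a diazo compound to an alkyne.

The single change between the two structures stands on C6: the methyl member carries a methyl group there, and the methoxycarbonyl member carries a methoxycarbonyl group, an ester joined to C6 through its carbonyl carbon. In both members C6 also bears one hydrogen and is the carbon end of the diazo unit, the chain of C6, N8 and N9. This chain is drawn with double bonds C6-N8 and N8-N9, a formal positive charge on N8 and a formal negative charge on the terminal N9. The diazo compound of the methyl member is diazoethane, and that of the methoxycarbonyl member is methyl diazoacetate. The partner is the same alkyne in both reactions, with the triple bond C1-C7 and one methyl group on each of C1 and C7. Two bonds form, C6-C1 and N9-C7, and none breaks; C6-N8 drops to a single bond and C1-C7 to a double bond. The varied group thus sits directly on an atom that gains a bond. Each product is a five-membered ring of C6, N8, N9, C7 and C1, with double bonds N8-N9 and C1-C7. C6 is the saturated ring carbon and keeps its hydrogen and the varied group.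

The level and the medium stay the same throughout: B3LYP-D3(BJ)/def2-SVP, in the gas phase; either member's barrier starts from the separated molecules; no structure is optimised anew for the other kind of energy: geometries and harmonic frequencies are those of B3LYP-D3(BJ)/def2-SVP; no lower barrier is named where the two lie within 1.0 kcal/mol; the free energies are for 298.15 K, each molecule taken as an ideal gas at 1 atm; from two separated molecules a barrier in free energy also counts the free motion that is lost when the two move as one at the saddle point, which the electronic energy leaves out.

The methyl member comes to a barrier of 15.0 kcal/mol in electronic energy, the methoxycarbonyl member to one of 17.7 kcal/mol: the two lie 2.7 kcal/mol apart, and the methyl member has the lower barrier.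

In free energy the calculation gives 28.6 kcal/mol for the methyl member and 30.9 kcal/mol for the methoxycarbonyl member, a gap of 2.3 kcal/mol with the methyl member as the lower.

The barriers move by +13.6 kcal/mol for the methyl member and by +13.2 kcal/mol for the methoxycarbonyl member between electronic energy and free energy; the gap between the two, counted as the methoxycarbonyl member's barrier less the methyl member's, changes from +2.7 kcal/mol to +2.3 kcal/mol, by 0.4 kcal/mol.

Taking the counted pairs of the class together, 327 pairs of 313 reactions, a gap moves by 0.6 kcal/mol in the median where a barrier moves by 12.8 kcal/mol (sizes alone), and by 1.1 kcal/mol or less in eight pairs of ten; where the gap is called in electronic energy, in 226 pairs, the order holds in free energy in 196, turns in none and is too close to call in 30; this pair is among those counted.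

If a further pair of this class is in question, the estimate of the gap in free energy is the gap in electronic energy, to within 1.1 kcal/mol in eight cases of ten; a single barrier is another matter: its median move, 12.8 kcal/mol, is at least twice the gap's, 0.6 kcal/mol; how true the harmonic treatment is lies outside these numbers.

For this pair the gap's move is 0.4 kcal/mol: within the 1.1 kcal/mol that covers eight cases of ten; the pair's order holds: the methyl member has the lower barrier in electronic energy and in free energy.

How often such an estimate holds was counted on some computed cases of the class; for further cases it may hold less often.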